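`COC(=O)C[C:7]1=[CH:2][CH2:1]N(C)[CH2:6]1`

The two reacting carbons, C1 and C6, are ring methylene groups, each bonded to the nitrogen, and that nitrogen bears a methyl group. Beside C6 stands C7, which carries a side chain: one methylene group ending in a methyl ester. Beside C1 stands C2, which holds a single hydrogen. The step as drawn is `COC(=O)C[C:7]1=[CH:2][CH2:1]N(C)[CH2:6]1>>COC(=O)C[c:7]1[cH:2][cH:1]n(C)[cH:6]1.[H][H]`. The step drawn here, read from left to right, is a loss of dihydrogen from a five-membered ring (a 1,4-elimination across the ring).

The left side is one molecule, a dihydropyrrole with C2-C7 as its one ring double bond. The right side is two molecules: a pyrrole carrying the side chain at C7, and dihydrogen. The new bond is H1-H6, and it is the whole of the dihydrogen molecule. H1-C1 breaks and C6-H6 breaks, so H1 comes from C1 and H6 from C6, two atoms that share no bond with each other. Each of C1 and C6 holds two hydrogens on the left and one on the right. In the Kekulé drawing of the pyrrole, C1-C2 rises to a double bond, C7-C6 rises to a double bond, and C2-C7 drops to a single bond.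

For both reaction energies the reactant side's energy is taken off the product side's: a difference between the separate, relaxed molecules of the two sides; in this class one molecule becomes two; the level is B3LYP-D3(BJ)/def2-SVP in the gas phase, for geometries and harmonic frequencies too; each species counts as an ideal gas at 1 atm, 298.15 K. A correction of -14.8 kcal/mol leads from this step's reaction energy of 5.1 kcal/mol in electronic energy to -9.7 kcal/mol in free energy. The entropy term alone comes to -9.0 kcal/mol: two molecules move and turn freely where one did, and what was vibration is now free motion; the rest of the correction, -5.8 kcal/mol, is zero-point energy and thermal enthalpy. Class aside, over 8,144 computed steps in which one molecule becomes two, none larger than 24 non-hydrogen atoms, the corrections centre on a median of -15.1 kcal/mol, with four in five between -17.1 kcal/mol and -13.3 kcal/mol; for a step whose class is not counted, that gives: electronic reaction energy less 15.1 kcal/mol, margin 2.0 kcal/mol. That margin comes from the steps counted, most of which lose a small molecule, and does not hold for every class: many steps that split a molecule take off about 18 kcal/mol. For the 210 steps counted in this class alone the correction has a median of -14.7 kcal/mol and spans -15.8 kcal/mol to -14.0 kcal/mol in four cases of five; this step's own correction lies inside that range. For a further step of the class: take 14.7 kcal/mol off its electronic reaction energy to obtain the one in free energy; margin 1.1 kcal/mol, as far as that range reaches from the median; such a margin covers the correction alone and says nothing of how accurate either reaction energy is. On this step the coarser rule gives -10.0 kcal/mol against -9.7 kcal/mol computed: 0.3 kcal/mol apart, inside the coarser rule's margin of 2.0 kcal/mol. The class's rule, worked likewise: 5.1 kcal/mol less 14.7 kcal/mol gives -9.6 kcal/mol, 0.1 kcal/mol from the computed -9.7 kcal/mol, inside the class's margin of 1.1 kcal/mol; on this step the class's rule is the closer of the two.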